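`CO[C@@H]1[C@@H](C=O)[C@H:7]2[N:2]=[N:1][C@:8]1(C)[N:9]=[N:5]2`

A methyl group sits on C8 and a single hydrogen on C7 in the step drawn as `CO[C@@H]1[C@@H](C=O)[C@H:7]2[N:2]=[N:1][C@:8]1(C)[N:9]=[N:5]2>>CO[C@@H]1[C@@H](C=O)[CH:7]=[N:2][N:1]=[C:8]1C.[N:5]#[N:9]`. The step drawn here, read from left to right, is a retro-Diels-Alder loss of dinitrogen from the bicyclic adduct of an azine and an alkene. The ring neighbour of C8 bears a methoxy group and the ring neighbour of C7 bears a formyl group; these two carbons are bonded to each other, and each carries one hydrogen. The reactant `CO[C@@H]1[C@@H](C=O)[C@H:7]2[N:2]=[N:1][C@:8]1(C)[N:9]=[N:5]2` is a bicyclic molecule with C7 and C8 as its bridgeheads, joined by three bridges of two atoms each: N2 and N1, N5 and N9, and the two substituted carbons. Each of the two nitrogen bridges is drawn with a nitrogen-nitrogen double bond. Two molecules stand on the product side. One is dinitrogen, `[N:5]#[N:9]`, made up of N5 and N9. The other, `CO[C@H]1[C:8](C)=[N:1][N:2]=[CH:7][C@@H]1C=O`, is a six-membered ring of C7, N2, N1, C8 and the two substituted carbons. C8-N9 breaks, and N5-C7 breaks. C8-N1 rises to a double bond, C7-N2 rises to a double bond, N2-N1 drops to a single bond, and N9-N5 rises to a triple bond. No new bond joins two atoms that are unbonded in the reactant. Both levels are run on one set of geometries, from B3LYP-D3(BJ)/def2-SVP; each reaction energy is taken between the separate, relaxed molecules of the two sides; electronic energies in the gas phase are used throughout. From B3LYP-D3(BJ)/def2-SVP to B3LYP-D3(BJ)/def2-TZVP this step's reaction energy goes from -32.4 kcal/mol to -37.5 kcal/mol; the shift is -5.1 kcal/mol. In this class, with 538 steps counted, shifts run from -6.4 kcal/mol to -5.3 kcal/mol in eight cases of ten, with a median of -5.9 kcal/mol; among those counted, this step lies over that span. On a further step of the class, the reaction energy at B3LYP-D3(BJ)/def2-TZVP is estimated as the one at B3LYP-D3(BJ)/def2-SVP less 5.9 kcal/mol, with a margin of 0.6 kcal/mol, as far as that span reaches from the median; the margin tells how well the one level can stand in for the other in this class, not how accurate either is. Applied to this step, the rule turns -32.4 kcal/mol into -38.3 kcal/mol (less 5.9 kcal/mol); the calculation at B3LYP-D3(BJ)/def2-TZVP has -37.5 kcal/mol, 0.8 kcal/mol away, outside the margin.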